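`CC(=O)[C:5]1([O:3]C)[O:7][CH:2]1O`

Student: If a paper quotes a barrier for this methoxy shift, how much does that number depend on the level it was taken at?

Tutor: Begin with the ring of atoms in which the bonds change. At the saddle point the reacting atoms C2, O3, C5 and O7 form a ring of four atoms. Now look at the reactant, `CC(=O)[C:5]1([O:3]C)[O:7][CH:2]1O`. C5 carries the acetyl group and the methoxy oxygen O3, and it is joined to C2 both directly and through O7. C2 carries a hydroxyl group and a hydrogen. In the product, `CC(=O)[C:5](=[O:7])[CH:2](O)[O:3]C`, the methoxy group sits on C2. Reading one structure against the other gives the list of changes. C5-O3 breaks. C2-O3 forms. C2-O7 breaks, so the small ring of the reactant opens. C5-O7 rises to a double bond, which leaves a new keto group next to the acetyl carbonyl. The bond between C2 and C5 stays as it is drawn.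

The saddle point and the minima on both sides of it were optimised at B3LYP-D3(BJ)/def2-SVP, and the other levels are single points on those same structures. That leaves three questions open. How high is the climb at the geometry's own level? What do the other two levels make of it? And how far does each of them move the number?

One convention before any energy: unless something else is named, an energy here is an electronic energy at B3LYP-D3(BJ)/def2-SVP in the gas phase, and a barrier is counted from the minimum at the reactant end of the path.

For the methoxy shift the calculation gives a barrier of 27.3 kcal/mol in electronic energy above the minimum at the reactant end of the path at B3LYP-D3(BJ)/def2-SVP in the gas phase. Next, for the same step, the calculation gives a barrier of 28.7 kcal/mol in electronic energy above the minimum at the reactant end of the path at B3LYP/def2-SVP//B3LYP-D3(BJ)/def2-SVP in the gas phase. The third level yields a barrier of 31.0 kcal/mol in electronic energy above the minimum at the reactant end of the path at ωB97M-V/def2-TZVP//B3LYP-D3(BJ)/def2-SVP in the gas phase.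

The reaction energies come in the same order of levels. The opening of the ring has a reaction energy in electronic energy between the minima at the two ends of the path at B3LYP-D3(BJ)/def2-SVP in the gas phase that comes to -17.4 kcal/mol. Then the calculation gives a reaction energy in electronic energy between the minima at the two ends of the path at B3LYP/def2-SVP//B3LYP-D3(BJ)/def2-SVP in the gas phase that comes to -17.7 kcal/mol. Finally it gives a reaction energy in electronic energy between the minima at the two ends of the path at ωB97M-V/def2-TZVP//B3LYP-D3(BJ)/def2-SVP in the gas phase that comes to -15.7 kcal/mol.

Now the shifts of the barrier against the geometry's own level. According to the calculation, going from B3LYP-D3(BJ)/def2-SVP to B3LYP/def2-SVP//B3LYP-D3(BJ)/def2-SVP, in electronic energy in the gas phase, raises the barrier, counted from the minimum at the reactant end of the path, by 1.4 kcal/mol. For the remaining level, going from B3LYP-D3(BJ)/def2-SVP to ωB97M-V/def2-TZVP//B3LYP-D3(BJ)/def2-SVP, in electronic energy in the gas phase, raises the barrier, counted from the minimum at the reactant end of the path, by 3.7 kcal/mol.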